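Student: How high is the barrier for closing `[CH2:5]=[N:1]/[C:4](C)=[CH:7]/N` to `CC1=NCC1N`, and how does the number move when the level of theory changes?

Tutor: Begin with the ring in which the bonds change. At the saddle point the reacting atoms N1, C4, C7 and C5 form a ring of four atoms. Here is the reaction with its labels: `C/[C:4]([N:1]=[CH2:5])=[CH:7]\N>>C[C:4]1=[N:1][CH2:5][CH:7]1N`. In the open chain, N1 carries the methylene carbon C5 through a double bond and is joined to C4 by a single bond. C4 bears a methyl group and is doubly bonded to C7, the carbon that holds the amino group. The chain ends are C5 and C7, and C7-C5 forms as the new bond that closes the chain. Around the ring the other three bonds shift. C4-C7 drops to a single bond. C4-N1 rises to a double bond. C5-N1 drops to a single bond. The product as drawn is a four-membered ring with one double bond in it, and the methyl and amino groups stay on the carbons that held them.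

That is what the structures say. They leave two questions open. How high is the climb to the saddle point? How far does that height move from one level to another?

A word on conventions comes next: barriers are counted from the minimum at the reactant end of the path; unless something else is named they are given in electronic energy, in the gas phase, at B3LYP-D3(BJ)/def2-SVP. The saddle point and the minima on both sides were optimised at that level, and every other level is a single point on those geometries.

Now the barrier across the levels: on the geometries optimised at B3LYP-D3(BJ)/def2-SVP, the saddle point's and those of the minima on both sides, the barrier in electronic energy above the minimum at the reactant end of the path in the gas phase comes to 31.3 kcal/mol at B3LYP-D3(BJ)/def2-SVP, 31.1 kcal/mol at B3LYP/def2-SVP, 31.4 kcal/mol at M06-2X/def2-TZVP and 29.8 kcal/mol at ωB97M-V/def2-TZVP.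

Take the shifts one by one, starting with the dispersion term. For this ring closure, at B3LYP-D3(BJ)/def2-SVP, in electronic energy, the D3(BJ) dispersion term moves the barrier, counted from the minimum at the reactant end of the path, by 0.1 kcal/mol, which counts as about the same.

Then comes a change of both functional and basis set, where going from B3LYP-D3(BJ)/def2-SVP to M06-2X/def2-TZVP//B3LYP-D3(BJ)/def2-SVP, in electronic energy in the gas phase, moves the barrier, counted from the minimum at the reactant end of the path, by 0.1 kcal/mol, which counts as about the same.

For the remaining level, going from B3LYP-D3(BJ)/def2-SVP to ωB97M-V/def2-TZVP//B3LYP-D3(BJ)/def2-SVP, in electronic energy in the gas phase, lowers the barrier, counted from the minimum at the reactant end of the path, by 1.5 kcal/mol.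

You may also ask where the closed ring lies against the open chain. At the geometry's own level the calculation finds a reaction energy of 7.2 kcal/mol in electronic energy between the minima at the two ends of the path at B3LYP-D3(BJ)/def2-SVP in the gas phase. Leaving the dispersion term out gives a reaction energy of 6.8 kcal/mol in electronic energy between the minima at the two ends of the path at B3LYP/def2-SVP//B3LYP-D3(BJ)/def2-SVP in the gas phase. The next level yields a reaction energy of 3.6 kcal/mol in electronic energy between the minima at the two ends of the path at M06-2X/def2-TZVP//B3LYP-D3(BJ)/def2-SVP in the gas phase. The final single points give a reaction energy of 1.0 kcal/mol in electronic energy between the minima at the two ends of the path at ωB97M-V/def2-TZVP//B3LYP-D3(BJ)/def2-SVP in the gas phase.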